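Start with the groups at the reacting atoms, as drawn in `[H]/[N:9]=[CH:8]\C.C=[C:3](C)[CH:1](N)[NH2:4]>>[H]/[N:4]=[CH:1]\N.C=[C:3](C)[CH:8](C)[NH2:9]`. What is called its class here: steps of two public data sets, computed anew, whose bonds form, break and change in order between the same elements and in the same pattern as this one's. The left-hand molecule is ethanimine: C8 bears a methyl group and one hydrogen and is double-bonded to N9, and N9 bears one hydrogen of its own, a bystander in this step. The right-hand molecule is a diamine with both nitrogens on one carbon: C1 bears one hydrogen, an unlabelled amino group, the amino group of N4 and the alkene carbon C3. N4 holds H4, the hydrogen that changes partner, plus one further hydrogen. C3 carries a methyl group and is double-bonded to a methylene end. Now the bond changes between the named atoms. Two bonds form, C3-C8 and H4-N9. Two bonds break, C1-C3 and N4-H4. C1-N4 rises to a double bond and C8-N9 drops to a single bond. At the saddle point the reacting atoms C1, C3, C8, N9, H4 and N4 form a ring of six atoms. The methyl group and methylene end on C3, the methyl group on C8 and the unlabelled amino group on C1 keep their bonds unchanged. New in the products: formamidine, with a double bond from C1 to N4, where N4 bears one hydrogen; and an amine in which C8 bears C3, and N9 is an amino nitrogen now holding the former H4. Electronic energies in the gas phase, barriers from the separated molecules; both levels on geometries from B3LYP-D3(BJ)/def2-SVP. At M06-2X/def2-TZVP this step's barrier is 62.0 kcal/mol, at ωB97M-V/def2-TZVP 63.3 kcal/mol: a move by +1.3 kcal/mol. Its class, 88 steps computed alike, has a median of +1.9 kcal/mol for that change, with eight of ten from +0.4 kcal/mol to +2.6 kcal/mol: this step lies inside that span. Add the class's median to a barrier at M06-2X/def2-TZVP: in eight of ten or more of these steps the sum lay within 1.5 kcal/mol of the barrier at ωB97M-V/def2-TZVP; on a next step of the class allow for as much. On this step itself 62.0 kcal/mol with the median added gives 63.9 kcal/mol, 0.6 kcal/mol from the 63.3 kcal/mol at ωB97M-V/def2-TZVP: within that allowance; taken as it is, the barrier at M06-2X/def2-TZVP misses that at ωB97M-V/def2-TZVP by 1.3 kcal/mol; this step is one of the 88 steps counted.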